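How much does the barrier of this ring closure change when the 3-fluorophenyl group on the alkyne is replaced by a pentafluorophenyl group?

Let us begin with the drawings. The molecule `c1ccc([C:9]#[N+:2][CH2-:6])cc1` has a phenyl group on C9, and C9 is joined to N2, which carries the positive formal charge. N2 is joined in turn to the methylene end C6, which carries the negative one. The alkyne `Fc1cccc([C:5]#[CH:4])c1` has its aryl group on C5, while C4 bears a hydrogen. The whole reaction is `c1ccc([C:9]#[N+:2][CH2-:6])cc1.Fc1cccc([C:5]#[CH:4])c1>>Fc1cccc([C:5]2=[CH:4][CH2:6][N:2]=[C:9]2c2ccccc2)c1`. Two bonds form, C9-C5 and C6-C4. The product has a five-membered ring.

The group that varies stands on C5, an atom that gains a bond. The 3-fluorophenyl ring has one fluorine, at a meta position. The other alkyne, `C#Cc1c(F)c(F)c(F)c(F)c1F`, has five fluorines on its ring, and two of them are ortho.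

The forecaster pictured C6 as the electron-rich end of the dipole. It reasoned that the reaction would depend on how low the empty orbital of the alkyne lay. Anything withdrawing electron density from the alkyne should lower the barrier. A single meta fluorine was thought to withdraw only mildly. Five fluorines should withdraw strongly and bring that empty orbital down considerably. The forecaster expected the pentafluorophenyl member to have the lower barrier. It thought the two ortho fluorines beside C5 would take back a part of the gain. The forecaster concluded with one figure for the gap between the two barriers.

Barriers are counted from the separated molecules; unless something else is named they are given in electronic energy, in the gas phase, at ωB97M-V/def2-TZVP//B3LYP-D3(BJ)/def2-SVP. On the order of the two members: the blind forecast that the pentafluorophenyl member would have the lower barrier holds: the barrier in electronic energy above the separated molecules at ωB97M-V/def2-TZVP//B3LYP-D3(BJ)/def2-SVP in the gas phase for the 3-fluorophenyl member, 7.8 kcal/mol, is higher than that for the pentafluorophenyl member, 4.1 kcal/mol. The blind forecast of 2.5 kcal/mol for the gap by which the pentafluorophenyl member would lie below the other, both barriers taken in electronic energy above the separated molecules at ωB97M-V/def2-TZVP//B3LYP-D3(BJ)/def2-SVP in the gas phase, came out 1.2 kcal/mol too small, which counts as a hit. The barrier in electronic energy above the separated molecules at ωB97M-V/def2-TZVP//B3LYP-D3(BJ)/def2-SVP in the gas phase of the 3-fluorophenyl member lies 3.7 kcal/mol above that of the pentafluorophenyl member.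

Now look at the two transition states. The bond orders are of Wiberg's kind, in the IAO basis and the charges are IAO charges, at B3LYP-D3(BJ)/def2-SVP. The transition state is early in both members. The bond to ask about next is C9-C5, which closes onto the atom bearing the aryl group, and then comes C6-C4. The two members are about the same in the share of its change in bond order that C9-C5 has made, the share of its change in bond order that C6-C4 has made, the charge on C9, the charge on C6 and the charge on C5, all at the transition state. That leaves C4, the alkyne carbon with the hydrogen, where the charge on C4 at the transition state of the 3-fluorophenyl member, -0.23 e, is more negative than that at the transition state of the pentafluorophenyl member, -0.20 e.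

The step ends in the product, and the reaction energy in electronic energy between the separate, relaxed molecules of the two sides at ωB97M-V/def2-TZVP//B3LYP-D3(BJ)/def2-SVP in the gas phase for the 3-fluorophenyl member, -95.4 kcal/mol, is higher than that for the pentafluorophenyl member, -97.2 kcal/mol. Last comes one further pair of barriers, where the barrier in electronic energy above the separated molecules at B3LYP-D3(BJ)/def2-SVP in the gas phase for the 3-fluorophenyl member, 2.6 kcal/mol, is higher than that for the pentafluorophenyl member, -2.1 kcal/mol.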